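`CN(C)C(=O)[C@H:9]1[CH2:8][C:3](=O)[O:1]1>>CN(C)C(=O)[CH:9]=[CH2:8].O=[C:3]=[O:1]`

`O=[C:3]1[CH2:8][C@H:9](c2ccncc2)[O:1]1>>O=[C:3]=[O:1].c1cc([CH:9]=[CH2:8])ccn1`

The pair shown is made of two reactions of a single class: each time, from left to right as drawn, a loss of carbon dioxide from a beta-lactone ([2+2] cycloreversion to an alkene).

The dimethylcarbamoyl member and the 4-pyridyl member share one core: on the left-hand side of each stands a single molecule, a beta-lactone whose four-membered ring is built from O1, C3, C8 and C9, with C3 the carbonyl carbon of the ring and C8 a methylene carbon. On the right-hand side of each stand two molecules, carbon dioxide and a monosubstituted alkene. C3 and O1 belong to the carbon dioxide, C8 and C9 to the alkene. The ring bonds C8-C3 and C9-O1 are gone on the right-hand side. C8-C9, single on the left, rises to a double bond, and O1-C3 also rises to a double bond. The one group changed from one member to the other is the substituent on C9. In the dimethylcarbamoyl member it is a dimethylcarbamoyl group, bonded through its carbonyl carbon; in the 4-pyridyl member it is a pyridine ring, bonded through the ring carbon opposite the nitrogen. On each side the group sits directly on C9, an atom whose bonds change: on the left on the ring carbon bonded to O1, on the right on the substituted end of the alkene, with C8 the methylene end.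

Lower means more negative or less positive, and a lower member is named only where the two differ by more than 1.0 kcal/mol; one definition serves both members: right-hand side less left-hand side, taken between the separate, relaxed molecules of the two sides; only the kind of energy changes; level and medium stay B3LYP-D3(BJ)/def2-SVP and the gas phase; the four numbers rest on the structures optimised at B3LYP-D3(BJ)/def2-SVP, on which the harmonic frequencies are computed at the same level; in the free energies the temperature is 298.15 K and each molecule is an ideal gas at 1 atm; where one molecule becomes two, vibration is traded for the free motion of a further molecule, and the entropy so gained puts the reaction energy in free energy below the electronic one.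

In electronic energy the reaction energy of the dimethylcarbamoyl member is -9.4 kcal/mol and that of the 4-pyridyl member -11.8 kcal/mol; the difference comes to 2.4 kcal/mol, and the lower value belongs to the 4-pyridyl member.

For the reaction energy in free energy the calculation returns -23.8 kcal/mol for the dimethylcarbamoyl member and -25.2 kcal/mol for the 4-pyridyl member; the difference comes to 1.4 kcal/mol, and the lower value belongs to the 4-pyridyl member.

The difference, the 4-pyridyl member's reaction energy less the dimethylcarbamoyl member's, is what a formal exchange would cost or give: the 4-pyridyl member's reaction forwards together with the dimethylcarbamoyl member's backwards.

As the kind of energy changes, the dimethylcarbamoyl member's reaction energy shifts by -14.4 kcal/mol, the 4-pyridyl member's by -13.4 kcal/mol; the difference between the two changes by 1.0 kcal/mol, from -2.4 kcal/mol to -1.4 kcal/mol.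

Within the class (196 counted pairs from 106 reactions), by size, reaction energies shift by 13.7 kcal/mol in the median and differences change by 0.4 kcal/mol; eight in ten differences change by no more than 0.7 kcal/mol; of 140 pairs with a lower member in electronic energy, that member is still the lower in free energy in 133, the other one in none, and the call is too close in 7; this pair was itself counted for the class.

If a further pair from the class is to be judged, no correction is applied: the difference in electronic energy is taken over in free energy, and eight times out of ten that misses by 0.7 kcal/mol or less; the ranking is kept in 133 of 140 ranked pairs; single reaction energies are shifted at least twice as much, 13.7 kcal/mol against 0.4 kcal/mol in the median; agreement between the two settings is counted; the accuracy of the harmonic treatment is a separate matter.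

Held against that rule, this pair's difference changes by 1.0 kcal/mol, outside the rule's 0.7 kcal/mol; the ranking is the same both times: the 4-pyridyl member lies lower in electronic energy and in free energy.

How often such an estimate holds was counted on some computed cases of the class; for further cases it may hold less often.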